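The step under discussion is this one: `[Pd+:4]([c:6]1ccc2c(ccn2C(=O)/C=C/c2ccccc2)c1)(<-[P:3](C1CCCCC1)(C1CCCCC1)C1CCCCC1)<-[OH:2][B-:1](O)(O)[c:5]1cccs1>>[Pd:4]([c:6]1ccc2c(ccn2C(=O)/C=C/c2ccccc2)c1)(<-[P:3](C1CCCCC1)(C1CCCCC1)C1CCCCC1)([c:5]1cccs1)<-[OH:2][B:1](O)O`

Reading from the far end of the drawing, a phenyl ring carries an alkene that leads to a carbonyl carbon, and that carbonyl sits on the nitrogen of an indole. The benzene ring of the indole reaches the metal through C6, the carbon bonded to Pd4. P3 belongs to tricyclohexylphosphine. The remaining contact on Pd4 is O2, a hydroxy oxygen bonded to B1. Boron B1 also carries further hydroxy groups and C5, the ring carbon of a thiophene, next to its sulfur. The step is a transmetalation from a bound boronate. Pd4-C5 forms and C5-B1 breaks.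

The forecaster began from a cationic palladium with the site opposite P3 essentially open, which left the metal electrophilic and in no need of losing a ligand first. It judged the negatively charged tetrahedral boronate a good source of an electron-rich thienyl carbon, and it took the small ring to be able to tilt C5 toward the metal with little clash against the cyclohexyl groups. It pictured a saddle point containing a ring of palladium, oxygen, boron and carbon, with C5 bridging boron and palladium and the thiophene standing roughly perpendicular to the forming bond. The main cost, in its view, lay in straining that ring and stretching the boron bond, partly repaid by early metal-carbon contact, and a start already stabilised by thienyl contact with palladium argued for a moderate barrier. It placed C5 at the saddle point still some way from its final distance to palladium, with the bond from B1 to C5 only partly stretched. For the outcome, it weighed a strong metal-carbon bond, neutral trigonal boric acid and the loss of charge separation against C5 lying opposite the phosphine and O2 becoming a weak donor, and it committed to a clearly downhill step.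

The calculation can now be set beside that forecast, energies first. The medium is the gas phase, the energy electronic, the zero the starting minimum. Behind the numbers is a neural network potential, OrbMol v2, built to match ωB97M-V/def2-TZVPD; only one starting conformer was followed. The surface presents a saddle point 8.1 kcal/mol above the start, and it gives a barrier of 16.1 kcal/mol for the way back. For the barrier the guess was 12.0 kcal/mol, 3.9 kcal/mol too high. Counted from the start, the final form is 8.0 kcal/mol lower. The guess for end minus start, -17.0 kcal/mol, lay 9.0 kcal/mol too low.

The geometry follows. Around Pd4, C5 faces P3 and O2 faces C6 at the top. Pd4-C5 reads 2.11 Å at the top, against 2.31 Å at the outset and 2.03 Å at the finish. For the forming bond at the saddle point the guess was 2.25 Å, 0.14 Å too long. C5-B1 is 1.66 Å at the outset and 2.02 Å at the top. The guess for the breaking bond at the saddle point, 1.80 Å, lay 0.22 Å too short. B1-O2 moves from 1.54 Å through 1.48 Å at the top to 1.40 Å. The sum of the three oxygen-boron-oxygen angles at B1 is 329° at the outset, 344° at the top and 360° at the finish. Pd4-P3 is 2.26 Å at the outset, 2.32 Å at the top and 2.38 Å at the finish. The angle C6-Pd4-O2 is 172° at the outset, 169° at the top and 173° at the finish. How the boronate binds, and what follows this step, was not computed.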